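Drawn structures first: `C(C[c:4]1[cH:7]ccs1)(NNC(=S)NC(=O)/C=C/c1ccc(cc1)Cl)=O.F[C:5](F)F>>C(NNC(=S)NC(=O)/C=C/c1ccc(Cl)cc1)(=O)C[C:4]1[C@H:7](C=CS1)[C:5](F)(F)F`. C4 is a carbon of the five-membered sulfur ring. It carries the methylene of the long side chain and is bonded to the ring sulfur. Next to it sits C7, which bears one hydrogen. C5 is the carbon of the trifluoromethyl radical and holds three fluorines. One bond forms, C7-C5, and C4-C7 turns into a single bond. In the product, C7 holds the trifluoromethyl group and its hydrogen, and C4 is drawn as the radical carbon.

The change drawn is an attack of a small carbon radical on a carbon of a five-membered aromatic ring.

The forecaster reasoned that this radical was strongly electrophilic and very reactive. The forecaster judged the ring electron rich, which should favour attack. Attack at C7 would leave the unpaired electron on C4, with help from the sulfur and the side chain. The side chain should matter little to the approach from above the ring. The forecaster expected a clearly exothermic addition with an early transition state. The barrier should come close to that for addition of this radical to benzene, or slightly below it. The forecaster assumed that weak contact between the partners might lower the saddle point a little further. The forming bond should remain long at an early transition state.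

Now the geometry. The calculation returns a C7-C5 separation of 2.24 Å in the transition structure. The forecast of 2.30 Å for C7-C5 came out 0.06 Å too long. The ring bond shows C4-C7 measuring 1.36 Å in the path's first minimum, C4-C7 at 1.39 Å at the saddle and C4-C7 at 1.50 Å at the product end. The new bond in the product shows C7-C5 at 1.53 Å at the product end of the path.

How high is the climb? Barriers start from the separated molecules, as gas-phase electronic energy. Behind coordinates and energies stands OrbMol v2 (a neural network potential).

For this addition the calculation yields a barrier that comes to 2.7 kcal/mol. The blind forecast of 4.0 kcal/mol for the barrier proved 1.3 kcal/mol too high. The overall balance is a -25.6 kcal/mol reaction energy between the separate, relaxed molecules of the two sides. The barrier belongs to one initial conformer. The potential imitates ωB97M-V in def2-TZVPD. To agree with DFT on similar steps, the energy of the separated reactants was raised by four tenths of a kcal/mol.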